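I start with the drawing: `O=[c:2]1[o:1][n:4][c:5]([CH2:8]CC2CCC2)[o:3]1>>O=[C:2]=[O:1].C1CC(C[CH2:8][N:4]=[C:5]=[O:3])C1`. The ring has five atoms: C2, O1, N4, C5 and O3. C2 carries an exocyclic oxygen as a carbonyl group. O1 is bonded to N4, so the ring holds a nitrogen-oxygen single bond. C5 carries the chain through C8, and that chain ends in a four-membered carbon ring.

Which bonds change? C8-N4 forms. C8-C5, N4-O1 and C2-O3 break. C5-O3 rises to a double bond, and so does O1-C2. So C8 moves from C5 to N4, and the ring falls apart into two molecules. I commit to that reading.

The step drawn here, read from left to right, is a loss of carbon dioxide from a dioxazolone to an isocyanate (the Lossen type).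

The forecaster reasoned that the barrier depends on the migrating carbon. It thought a primary alkyl carbon migrates reasonably well. It assumed an aryl or more branched carbon would migrate better. It judged the cyclobutyl ring too remote to take part. The forecaster reasoned that a weak nitrogen-oxygen bond is lost and that both products are very stable. It argued that their formation should set energy free.

Now I need a height. Barriers are counted from the reactant at its lowest located minimum; unless something else is named they are given in electronic energy, in the gas phase, at ωB97M-V/def2-TZVP//B3LYP-D3(BJ)/def2-SVP. The saddle point of this step stands at a barrier in electronic energy above the reactant at its lowest located minimum at ωB97M-V/def2-TZVP//B3LYP-D3(BJ)/def2-SVP in the gas phase that comes to 42.9 kcal/mol.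

The blind forecast of 34.0 kcal/mol for the barrier in electronic energy above the reactant at its lowest located minimum at ωB97M-V/def2-TZVP//B3LYP-D3(BJ)/def2-SVP in the gas phase came out 8.9 kcal/mol too low.

That is one number for one saddle point, and I go on through the other kinds of energy. Zero-point energy comes next, and the step has a barrier in electronic energy with zero-point energy above the reactant at its lowest located minimum at ωB97M-V/def2-TZVP//B3LYP-D3(BJ)/def2-SVP in the gas phase that comes to 39.5 kcal/mol. Then enthalpy, where I find a barrier in enthalpy above the reactant at its lowest located minimum at ωB97M-V/def2-TZVP//B3LYP-D3(BJ)/def2-SVP in the gas phase that comes to 40.3 kcal/mol. Free energy gives a barrier in free energy (harmonic, 1 atm) above the reactant at its lowest located minimum at ωB97M-V/def2-TZVP//B3LYP-D3(BJ)/def2-SVP in the gas phase that comes to 38.2 kcal/mol. The low modes get their own treatment, and the step then carries a barrier in free energy (low modes after Grimme, 1 atm) above the reactant at its lowest located minimum at ωB97M-V/def2-TZVP//B3LYP-D3(BJ)/def2-SVP in the gas phase that comes to 38.5 kcal/mol.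

One choice remains. The standard state of a free energy names the reference at which each species is taken: a fixed pressure for a gas, a fixed concentration for a dissolved species. With the molar reference I write a barrier in free energy (harmonic, 1 M) above the reactant at its lowest located minimum at ωB97M-V/def2-TZVP//B3LYP-D3(BJ)/def2-SVP in the gas phase that comes to 38.2 kcal/mol. The treatment of the low modes on that reference gives a barrier in free energy (low modes after Grimme, 1 M) above the reactant at its lowest located minimum at ωB97M-V/def2-TZVP//B3LYP-D3(BJ)/def2-SVP in the gas phase that comes to 38.5 kcal/mol.

Now I follow the step to its end. The path closes with a reaction energy of -38.5 kcal/mol in electronic energy between the minima at the two ends of the path at ωB97M-V/def2-TZVP//B3LYP-D3(BJ)/def2-SVP in the gas phase. The geometry method has a reaction energy of -43.5 kcal/mol in electronic energy between the minima at the two ends of the path at B3LYP-D3(BJ)/def2-SVP in the gas phase. The calculation also holds a reaction energy of -35.1 kcal/mol in electronic energy between the separate, relaxed molecules of the two sides at ωB97M-V/def2-TZVP//B3LYP-D3(BJ)/def2-SVP in the gas phase.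

The blind forecast of -62.0 kcal/mol for the reaction energy in electronic energy between the separate, relaxed molecules of the two sides at ωB97M-V/def2-TZVP//B3LYP-D3(BJ)/def2-SVP in the gas phase came out 26.9 kcal/mol too low.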